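In `CC(=O)N(C)[C:1]1=[CH:4][C@@H:2]([SiH3:7])[CH:6]=[CH:3]1>>CC(=O)N(C)[C:1]1=[CH:3][C@H:6]([SiH3:7])[CH:2]=[CH:4]1` the silyl group sits on C2, a ring carbon that also carries one hydrogen, and C1, two ring bonds from C2 by way of C4, carries an amide nitrogen. The step drawn here, read from left to right, is a [1,5]-sigmatropic shift of a silyl group around a cyclopentadiene ring.

What else does the reactant hold? Its ring has five carbon atoms and two double bonds. As drawn, C1-C4 and C6-C3 are those double bonds, and C2 is the one ring carbon outside them. The amide nitrogen bears a methyl group and an acetyl group besides its bond to C1. C1 carries no hydrogen; C3, C4 and C6 carry one each.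

Which bonds to silicon change? Si7-C2 breaks and Si7-C6 forms. C2 has two ring neighbours, C4 and C6, and silicon ends on C6. C2 and C6 each stand two ring bonds from C1.

What becomes of the double bonds? C6-C3 drops to a single bond and C1-C4 drops to a single bond. C2-C4 rises to a double bond and C3-C1 rises to a double bond. The amide group takes part in none of these bond changes.

What is new in the product? C6 is now the ring carbon bearing silicon and one hydrogen, and C2 carries its hydrogen in a ring double bond. C1, with its amide nitrogen, is now double-bonded to C3. Stripped of labels, the two structures differ in the stereo mark at the silyl-bearing carbon alone: they are mirror images.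

The geometries come from B3LYP-D3(BJ)/def2-SVP; the barriers, electronic energies in the gas phase, count from the reactant at its lowest located minimum. This step's barrier is 12.2 kcal/mol at M06-2X/def2-TZVP and 12.9 kcal/mol at ωB97M-V/def2-TZVP: it moves by +0.7 kcal/mol. The class's own record, 212 steps computed alike: a median move of +1.0 kcal/mol, eight of ten from +0.7 kcal/mol to +1.1 kcal/mol: this step lies at the lower edge of that span. What to allow for on a next step of this class computed alike: 0.3 kcal/mol around the barrier at M06-2X/def2-TZVP with the class's median added, as in eight of ten or more of these steps. On this step itself 12.2 kcal/mol with the median added gives 13.2 kcal/mol, 0.3 kcal/mol from the 12.9 kcal/mol at ωB97M-V/def2-TZVP: within that allowance.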